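Two bonds have to be made in `CC(=O)[N-:5][N+:3](C)=[CH2:9].FC(F)(F)OC[C:8]#[CH:1]>>CC(=O)[N:5]1[N:3](C)[CH2:9][CH:1]=[C:8]1COC(F)(F)F`: C9-C1 and N5-C8. We draw no bond as broken outright, yet C9-N3 drops to a single bond and the triple bond C1-C8 drops to a double bond.

Let us take the left partner on the board. N5 carries the negative charge and the acetyl group, N3 carries the positive charge and a methyl group, and C9 is a methylene end, joined to N3 by a double bond. In the right-hand partner, C1 is the terminal alkyne carbon with its hydrogen, and C8 carries a methylene group that leads on through oxygen to the trifluoromethyl group. So C9-C1 joins the methylene end to the terminal carbon, and N5-C8 joins the negatively charged nitrogen to the substituted carbon.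

Now the right side of the arrow. N5 keeps its acetyl group and is bonded to both N3 and C8, N3 keeps its methyl group and is bonded to C9, and C1-C8 is a double bond with the side chain on C8. Both formal charges are gone. The product holds a ring of five atoms.

The step drawn here, read from left to right, is a 1,3-dipolar cycloaddition of an azomethine imine to an alkyne.

Two conventions go on the board now. For what comes, unless the sentence names something else, read every energy as electronic energy at B3LYP-D3(BJ)/def2-SVP in the gas phase and every barrier as measured from the complex of the two partners. As for the bonds, the bond orders are of Wiberg's kind, in the IAO basis.

The pairs of atoms we watch are C9 with C1 and N5 with C8. 3% into the stretch of the path in which the bonds change, the electronic energy at B3LYP-D3(BJ)/def2-SVP in the gas phase stands at 3.6 kcal/mol above the complex of the two partners; C9-C1 is 2.69 Å long (bond order 0.06), N5-C8 is 2.67 Å long (0.06).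

Where does the transition state lie on the path that joins C9 to C1 and N5 to C8? 33% of the stretch of the path in which the bonds change lies before the transition state. Judged by how far the bond changes have come at the transition state, 26% on average (under 40% early, over 60% late), the transition state is early; the per cent of the stretch says where it lies on the way, which is another measure.

How high is the barrier to joining C9 to C1 and N5 to C8? We find a barrier that comes to 9.0 kcal/mol in electronic energy above the complex of the two partners at B3LYP-D3(BJ)/def2-SVP in the gas phase, and beside it stands a barrier that comes to 12.8 kcal/mol in electronic energy above the complex of the two partners at ωB97M-V/def2-TZVP//B3LYP-D3(BJ)/def2-SVP in the gas phase.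

The path runs in one stage.

We look once more at C9-C1 and N5-C8, now on the other side of the transition state. 99% into the stretch of the path in which the bonds change, the electronic energy at B3LYP-D3(BJ)/def2-SVP in the gas phase stands at 46.6 kcal/mol below the complex of the two partners; C9-C1 is 1.53 Å long (bond order 0.99), N5-C8 is 1.55 Å long (0.97).

The path goes on beyond the point at 99% of that stretch: the energy there is still 11.9 kcal/mol above the minimum at the product end of the path. For the step as drawn, we find a reaction energy that comes to -58.5 kcal/mol in electronic energy between the minima at the two ends of the path at B3LYP-D3(BJ)/def2-SVP in the gas phase.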